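In `[H]/[N:7]=[C:3](\C)C[CH2:9][N:6](NC)[NH2:5]>>[H]/[N:5]=[N:6]\NC.C[C:3]1([NH2:7])C[CH2:9]1` two bonds have to be made, C3-C9 and N7-H5, and two have to be broken, C9-N6 and H5-N5. H5 leaves N5 and ends on N7. C3-N7 drops to a single bond, and N6-N5 rises to a double bond. C3, C9 and the methylene carbon between them close a ring of three carbons, and the one chain comes apart into two molecules.

What has to be known about any barrier for this change? The level it belongs to. The saddle point and the minima on both sides were optimised at B3LYP-D3(BJ)/def2-SVP, and at the saddle point the reacting atoms C3, C9, N6, N5, H5 and N7 form a ring of six atoms. Every other level here is a single point on those geometries. Three questions stay open. How high is the barrier at the geometries' own level? How far does that number differ at the other levels? Does the reaction energy differ as well?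

Unless something else is named, an energy here is an electronic energy at B3LYP-D3(BJ)/def2-SVP in the gas phase, and a barrier is counted from the minimum at the reactant end of the path. For the step itself, the calculation arrives at a barrier in electronic energy above the minimum at the reactant end of the path at B3LYP-D3(BJ)/def2-SVP in the gas phase that comes to 63.0 kcal/mol. The two ends of the path are separated by a reaction energy of 13.6 kcal/mol in electronic energy between the minima at the two ends of the path at B3LYP-D3(BJ)/def2-SVP in the gas phase.

What does the dispersion term do to that barrier? At B3LYP-D3(BJ)/def2-SVP, in electronic energy, the D3(BJ) dispersion term moves the barrier, counted from the minimum at the reactant end of the path, by 0.1 kcal/mol, which counts as about the same.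

The next level drops that term and keeps the basis set. Its single point returns a barrier in electronic energy above the minimum at the reactant end of the path at B3LYP/def2-SVP//B3LYP-D3(BJ)/def2-SVP in the gas phase that comes to 62.9 kcal/mol. Beside it stands a reaction energy of 10.0 kcal/mol in electronic energy between the minima at the two ends of the path at B3LYP/def2-SVP//B3LYP-D3(BJ)/def2-SVP in the gas phase.

Now the functional and the basis set both change. A single point on the optimised structures returns a barrier in electronic energy above the minimum at the reactant end of the path at M06-2X/def2-TZVP//B3LYP-D3(BJ)/def2-SVP in the gas phase that comes to 73.5 kcal/mol. What is the shift against the geometries' own level? In electronic energy in the gas phase, the change from B3LYP-D3(BJ)/def2-SVP to M06-2X/def2-TZVP//B3LYP-D3(BJ)/def2-SVP raises the barrier, counted from the minimum at the reactant end of the path, by 10.6 kcal/mol. The same single points carry a reaction energy of 13.8 kcal/mol in electronic energy between the minima at the two ends of the path at M06-2X/def2-TZVP//B3LYP-D3(BJ)/def2-SVP in the gas phase.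

One further functional remains, on that basis set. Its single point returns a barrier in electronic energy above the minimum at the reactant end of the path at ωB97M-V/def2-TZVP//B3LYP-D3(BJ)/def2-SVP in the gas phase that comes to 74.3 kcal/mol. And the shift this time? In electronic energy in the gas phase, the change from B3LYP-D3(BJ)/def2-SVP to ωB97M-V/def2-TZVP//B3LYP-D3(BJ)/def2-SVP raises the barrier, counted from the minimum at the reactant end of the path, by 11.3 kcal/mol. The step then carries a reaction energy of 14.5 kcal/mol in electronic energy between the minima at the two ends of the path at ωB97M-V/def2-TZVP//B3LYP-D3(BJ)/def2-SVP in the gas phase.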